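The problem as it is set: the reaction is `C/[C:2](O)=[NH+:5]\[C-:8](C)C[O:7][CH3:4]>>C[C:2](O)([NH:5][C:8]1(C)C[O:7]1)[CH3:4]`. How high is the barrier of this step, and where between reactant and product does its transition state lie? The convention of the answer: what follows is electronic energy at B3LYP-D3/TZVP in the gas phase wherever nothing else is named, with each barrier counted from the reactant as the data set optimised it on its own. The RGD1 data set reports no path followed from this saddle point at a DFT level; it assigned the saddle point to this reaction with a trained classifier; the energies, at B3LYP-D3/TZVP, are the set's own, and the bond orders and charges are ours, at B3LYP-D3(BJ)/def2-SVP on the set's geometries.

What has to be known before anything else? Which bonds differ between the two drawn structures. In the reactant the methyl carbon C4 is bonded to the ether oxygen O7, C2 is drawn with a double bond to the positively charged N5, and C8 carries the formal negative charge. In the product C4 is bonded to C2, and O7 is bonded to C8 in a ring of three atoms. So C4-O7 breaks, C2-C4 forms and C8-O7 forms. The reacting atoms C2, N5, C8, O7 and C4 make up a ring of five atoms at the transition state.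

What would one say of the cost with the structures alone? The forecaster reasoned that the methyl transfer should be the hard part of the step. It pictured a flattened methyl carbon bound to both partners by long and weak partial bonds, which should be costly. The forecaster thought that the negative charge near the ether oxygen and the iminium carbon as receiver would ease the transfer, and that a charge-separated reactant of high energy would reduce the climb somewhat. It reasoned that closing a small ring in the same motion should keep the barrier in the middle of the range for methyl shifts between heavy atoms.

How high is it, then? The calculation gives a barrier in electronic energy at B3LYP-D3/TZVP in the gas phase (above the reactant as the data set optimised it on its own) that comes to 59.0 kcal/mol. On the barrier: the blind forecast of 44.0 kcal/mol for the barrier in electronic energy at B3LYP-D3/TZVP in the gas phase (above the reactant as the data set optimised it on its own) was 15.0 kcal/mol too low.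

What stands on the other side of the saddle point? The calculation gives a reaction energy in electronic energy at B3LYP-D3/TZVP in the gas phase (between the molecules of the two sides, each as the data set optimised it on its own) that comes to -36.6 kcal/mol. For the back reaction it gives a reverse barrier of 95.6 kcal/mol in electronic energy at B3LYP-D3/TZVP in the gas phase (above the product as the data set optimised it on its own).

What are the distances around the methyl carbon at the saddle point? The forecaster expected the breaking carbon-oxygen bond to be stretched beyond its normal length but not severed. It expected the forming carbon-carbon bond to be the longer of the two, since it thought carbon larger than oxygen and the new bond slower than the old one. The calculated geometry has 2.41 Å for C8-O7 and 2.25 Å for C2-C4 and 1.96 Å for C4-O7 at the transition state. On the forming bond: the forecast of 2.20 Å for C2-C4 was 0.05 Å too short, which counts as a hit. On the breaking bond: the forecast of 2.00 Å for C4-O7 was 0.04 Å too long, which counts as a hit.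

Distances alone do not say how far a bond has changed, and a second measure is needed. Its meaning has to be fixed: the charges are IAO charges and the bond orders are of Wiberg's kind, in the IAO basis, at B3LYP-D3(BJ)/def2-SVP on the data set's geometries. On the methyl transfer: C4-O7 has made 46% of its change in bond order at the transition state, and C2-C4 has made 36% of its change in bond order. And the ring closure? C8-O7 has made 13% of its change in bond order, and C4-O7 is further along than C8-O7 at the transition state. For the carbon-nitrogen bond the calculation gives C2-N5 with a bond order of 1.15 at the transition state. The charges there are -0.54 e on O7 and -0.28 e on C4.

Where does the transition state lie overall? On average the three forming and breaking bonds stand at 32% of their change in bond order, and the saddle point is early.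

The answer: a barrier of 59.0 kcal/mol in electronic energy at B3LYP-D3/TZVP in the gas phase (above the reactant as the data set optimised it on its own); an early transition state.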